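`COC(=O)[c:9]1o[cH:7][cH:3][cH:8]1.C1COC([CH:1]=[O:2])O1`

I start with the ring of six reacting atoms: C7, C3, C8, C9, O2 and C1. Here is the step as drawn: `COC(=O)[c:9]1o[cH:7][cH:3][cH:8]1.C1COC([CH:1]=[O:2])O1>>COC(=O)[C@@:9]12O[C@@H:7]([CH:3]=[CH:8]1)[C@H:1](C1OCCO1)[O:2]2`. As drawn, from left to right, this step is a hetero-Diels-Alder reaction of a diene with a heterodienophile. I read the partners one at a time. In the ring that carries the ester group, one oxygen links C9 and C7, and C3 and C8 complete it. That ring has five atoms. C9 carries the ester group. C1 is the aldehyde carbon, O2 is its oxygen, and C1 also carries a five-membered ring with two oxygens in it.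

Now I compare both sides. C7-C1 forms. C9-O2 forms. C1-O2 drops to a single bond. C3-C8 rises to a double bond. C7-C3 drops to a single bond, and C8-C9 drops to a single bond. In the product, C7 and C9 are joined through the old oxygen, through C3 and C8, and through C1 and O2. That settles the bonds.

Now the height. How high is this saddle point? In which kind of energy do I quote it? From which zero do I count? I fix my convention before I touch a number. The setting, unless another is named: electronic energy, ωB97M-V/def2-TZVP//B3LYP-D3(BJ)/def2-SVP, the gas phase, with a barrier measured from the separated molecules. This step's numbers are for its exo transition state.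

The calculation gives a 22.8 kcal/mol barrier in electronic energy above the separated molecules at ωB97M-V/def2-TZVP//B3LYP-D3(BJ)/def2-SVP in the gas phase. I move on to zero-point energy, and the step carries a 24.3 kcal/mol barrier in electronic energy with zero-point energy above the separated molecules at ωB97M-V/def2-TZVP//B3LYP-D3(BJ)/def2-SVP in the gas phase. Enthalpy comes next, with a 23.5 kcal/mol barrier in enthalpy above the separated molecules at ωB97M-V/def2-TZVP//B3LYP-D3(BJ)/def2-SVP in the gas phase.

Free energy is my next kind. The free energy of activation is the gap in free energy between the transition state and the starting point of the count. The harmonic form comes to a 38.0 kcal/mol barrier in free energy (harmonic, 1 atm) above the separated molecules at ωB97M-V/def2-TZVP//B3LYP-D3(BJ)/def2-SVP in the gas phase. I switch the treatment of the low modes, and the step shows a 38.8 kcal/mol barrier in free energy (low modes after Grimme, 1 atm) above the separated molecules at ωB97M-V/def2-TZVP//B3LYP-D3(BJ)/def2-SVP in the gas phase. The standard state is my final switch. The harmonic form now stands at a 36.1 kcal/mol barrier in free energy (harmonic, 1 M) above the separated molecules at ωB97M-V/def2-TZVP//B3LYP-D3(BJ)/def2-SVP in the gas phase. The Grimme form stands at a 36.9 kcal/mol barrier in free energy (low modes after Grimme, 1 M) above the separated molecules at ωB97M-V/def2-TZVP//B3LYP-D3(BJ)/def2-SVP in the gas phase.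

So far every count began at the separated molecules. The two partners also form a complex, and that minimum is a starting point of its own. From there, the same saddle point has a 27.9 kcal/mol barrier in electronic energy above the complex of the two partners at ωB97M-V/def2-TZVP//B3LYP-D3(BJ)/def2-SVP in the gas phase. In free energy, I write down a 30.8 kcal/mol barrier in free energy (low modes after Grimme, 1 atm) above the complex of the two partners at ωB97M-V/def2-TZVP//B3LYP-D3(BJ)/def2-SVP in the gas phase.

How far apart do the two zeros lie? Counted from the complex of the two partners the barrier in electronic energy at B3LYP-D3(BJ)/def2-SVP in the gas phase is 8.4 kcal/mol higher than counted from the separated molecules. The depth of the complex is no sharp number here: in a double-zeta basis close partners borrow each other's basis functions, and that lowers both the complex and the transition state by a few kcal/mol against the separated molecules.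

Where does the step lead? The step has a reaction energy of 15.8 kcal/mol in electronic energy between the minima at the two ends of the path at B3LYP-D3(BJ)/def2-SVP in the gas phase. The step shows a reaction energy of 7.1 kcal/mol in electronic energy between the minima at the two ends of the path at ωB97M-V/def2-TZVP//B3LYP-D3(BJ)/def2-SVP in the gas phase.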